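`C[c:4]1[n:6][n:8][cH:7][n:1][n:9]1.C/[CH:5]=[CH:2]/C>>C[C@@:4]12[N:6]=[N:8][C@@H:7]([N:1]=[N:9]1)[C@@H:2](C)[C@@H:5]2C`

`C[c:4]1[n:6][n:8][cH:7][n:1][n:9]1.COB(OC)/[CH:5]=[CH:2]/C>>COB(OC)[C@@H:5]1[C@:4]2(C)[N:6]=[N:8][C@@H:7]([N:1]=[N:9]2)[C@H:2]1C`

The pair shown is made of two reactions of a single class: each time, from left to right as drawn, a Diels-Alder reaction of an azine with an alkene or allene.

The single change between the two reactions is the group on C5: the methyl member has a methyl group there, and the dimethoxyboryl member has a boron atom bonded to C5 and carrying two methoxy groups. The left-hand side of each reaction holds two separate molecules. One, common to both members, is a six-membered ring of four nitrogen atoms and two carbon atoms. Its carbon C4 bears a methyl group and its carbon C7 bears a hydrogen atom. The other is an alkene with a double bond between C5 and C2 and a methyl group on C2. The right-hand side holds one bicyclic molecule, in which the bridgehead carbons C4 and C7 are linked by three two-atom bridges. In both members, two bonds form, C4-C5 and C7-C2. C5-C2 drops to a single bond. C4-N6, C4-N9, N1-C7 and N8-C7 drop to single bonds. N6-N8 and N9-N1 rise to double bonds. The changed group stands directly on an atom whose bonds change, on both sides of the reaction. On the left-hand side, C5 is one end of the alkene double bond. On the right-hand side, C5 is a saturated bridge carbon bonded to C4 and C2, and the group stands next to both of these atoms.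

What is compared throughout is the electronic reaction energy at B3LYP-D3(BJ)/def2-SVP; in the solvent model no structure is relaxed again: reactants and products stand as optimised in the gas phase; both reaction energies are defined alike: the difference between the separate, relaxed molecules of the two sides, with the left-hand side subtracted; two reaction energies within 1.0 kcal/mol of each other are too close to call; otherwise the more negative one is named as the lower.

For the reaction energy in the gas phase the calculation returns -21.5 kcal/mol for the methyl member and -19.8 kcal/mol for the dimethoxyboryl member; the two differ by 1.7 kcal/mol, with the methyl member the lower.

Taken in a conductor-like polarizable continuum model of acetonitrile, the reaction energy is -21.2 kcal/mol in the methyl member's case and -19.4 kcal/mol in the dimethoxyboryl member's; the methyl member's reaction energy is the lower of the two, by 1.8 kcal/mol.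

On paper, the dimethoxyboryl member's reaction forwards and the methyl member's backwards add up to an exchange, whose energy is the dimethoxyboryl member's reaction energy less the methyl member's.

The step from the gas phase to the conductor-like model of acetonitrile changes the reaction energy of the methyl member by +0.3 kcal/mol and that of the dimethoxyboryl member by +0.4 kcal/mol; with its sign, the difference is +1.7 kcal/mol before and +1.8 kcal/mol after the change, 0.1 kcal/mol apart.

Within the class (319 counted pairs from 277 reactions), the median shift of a reaction energy is 1.5 kcal/mol in size, the median change of a difference 0.7 kcal/mol; eight in ten differences change by 1.3 kcal/mol or less; for the 233 pairs that can be ranked in the gas phase, the ranking in the conductor-like model of acetonitrile is the same in 207, reversed in none and too close to call in 26; this pair was itself counted for the class.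

For one more pair from the class, take the difference as it stands in the gas phase and use that value in the conductor-like model of acetonitrile: eight pairs out of ten stay within 1.3 kcal/mol; the lower member stays the lower in 207 of 233 pairs that can be ranked; single reaction energies are shifted at least twice as much, 1.5 kcal/mol against 0.7 kcal/mol in the median; agreement between the two settings is counted; the accuracy of the continuum model is a separate matter.

For this pair the rule is off by 0.1 kcal/mol, a miss within the 1.3 kcal/mol that covers eight pairs in ten; the ranking is the same both times: the methyl member lies lower in the gas phase and in the conductor-like model of acetonitrile.

How often such an estimate holds was counted on some computed cases of the class; for further cases it may hold less often.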